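`[C@H:7]1([C@@H:11]([C@@H:4]([C@@H:12]([OH:8])[C@H:6]([O:9][C@]2([C@H]3[C@]4([C@@H]3[C@@H](CC[C@H]4C)C(C)C)CC2)C)[O:3]1)[OH:2])[OH:10])[CH3:5]`

The part that moves is the ring C6-C12-C4-C11-C7-O3, a sugar ring with a methyl group C5 on C7, hydroxyl groups on C12, C4 and C11, and on C6 the oxygen O9, which ties it to a polycyclic carbon framework.

`[C@H:7]1([C@@H:11]([C@@H:4]([C@@H:12]([OH:8])[C@H:6]([O:9][C@]2([C@H]3[C@]4([C@@H]3[C@@H](CC[C@H]4C)C(C)C)CC2)C)[O:3]1)[OH:2])[OH:10])[CH3:5]`

What happens here is a tetrahydropyran ring moving out of its chair. C6 is the ring's acetal carbon, bonded to both O3 and O9. Both geometries and energies were taken from OrbMol v2, a neural network potential. The chair is the one in which O9 on C6 is equatorial, O8 on C12 is equatorial, O2 on C4 is equatorial, O10 on C11 is axial and C5 on C7 is equatorial.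

The forecaster, with only the drawing and the motion in hand, began from torsion: leaving the chair meant flattening a stretch of the ring and eclipsing bonds around C12-C4 and C4-C11 on the way over a crest shaped like a half-chair, and that torsional strain was taken to supply most of the barrier. The ring oxygen O3 was thought to ease the cost slightly, as it carries no hydrogens to eclipse. The hydroxyl groups were then counted as a penalty, for the forecaster pictured a cooperative chain of hydrogen bonds from O8 through O2 to O10 that the crest would stretch before the hydrogens could fully reorganise. In the twist-boat, the forecaster reasoned, some strain from axial O10 would be relieved, O9 might turn more axial and gain from overlap with the ring oxygen lone pair, and neighbouring hydroxyls could find new partners. The bulky group on O9 was judged to sit far enough out to rotate away and contribute little. These gains were set against the usual cost of reaching a twist-boat, and the chair still seemed the clear winner.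

Energies are gas-phase electronic energy, measured from the starting form. The calculation puts a barrier of 13.4 kcal/mol on this step. The barrier is that of one initial conformer. For the barrier the guess was 10.5 kcal/mol, 2.9 kcal/mol too low. Counted from the start, the final form is 7.9 kcal/mol higher. On the end minus the start the forecaster named 5.5 kcal/mol, which is 2.4 kcal/mol too low. The twist-boat sits behind a return barrier of 5.5 kcal/mol.

The ring starts as a chair and ends as a twist-boat. The contact to follow joins H10, the hydrogen on O10, to the oxygen on C6. H10···O9 runs from 3.8 Å in the chair to 2.4 Å in the transition structure and to 1.9 Å in the twist-boat. The ring's puckering amplitude goes from 0.58 Å in the chair to 0.55 Å in the transition structure and to 0.72 Å in the twist-boat. The potential stands in for ωB97M-V with def2-TZVPD. A chair with an axial group need not be the lower of the ring's two chairs. This is the first leg of a ring inversion; the way on to the other chair was not computed.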